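What sits on the reacting atoms? The furan `N#C[c:9]1[cH:2][cH:4]o[cH:7]1` carries a cyano group on C9 and one hydrogen each on C2, C4 and C7. C4 and C7 are the two ring carbons bonded to the ring oxygen. C7 is a direct neighbour of C9, and C2 stands between C9 and C4. The partner `N/C(=[O+]\[B-](Cl)(Cl)Cl)[CH:5]=[CH2:8]` has an alkene with two different ends: C5 bears one hydrogen and the amide carbon, and C8 is a methylene end. The amide oxygen is bonded to a boron atom that carries three chlorines. As drawn, that oxygen has a formal positive charge and the boron a formal negative one.

Which bonds change? The step is drawn as `N#C[c:9]1[cH:2][cH:4]o[cH:7]1.N/C(=[O+]\[B-](Cl)(Cl)Cl)[CH:5]=[CH2:8]>>N#C[C:9]1=[CH:2][C@@H:4]2O[C@H:7]1[C@@H:5](/C(N)=[O+]/[B-](Cl)(Cl)Cl)[CH2:8]2`. C4-C8 forms, joining the methylene end to the ring carbon next to C2. C7-C5 forms, joining the amide-bearing end to the ring carbon next to the cyano-bearing C9. C8-C5 drops to a single bond. In the ring, C4-C2 drops to a single bond, C9-C7 drops to a single bond, and C2-C9 rises to a double bond.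

What does the product look like as drawn? The ring oxygen remains bonded to C4 and C7 and now bridges them, while C8 and C5 form a second link between the same two carbons. The cyano group remains on C9, which is now an alkene carbon, and the amide with its boron remains on C5. Nothing leaves: every atom of both partners is in the product.

What shape does the saddle point take? Its reacting atoms form a ring of six atoms, running C4, C2, C9, C7, C5, C8 and back to C4. The transition state is exo, boron anti, with the amide carbonyl group s-cis to the reacting C8-C5 double bond.

How high is the barrier at this one saddle point?

Energies are electronic, at B3LYP-D3(BJ)/def2-SVP; the barrier is counted from the complex of the two partners; each number in a solvent rests on single points at the gas-phase geometries and is set against the gas phase; 0.5 kcal/mol or less counts as about the same.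

The step has a barrier of 24.3 kcal/mol in the gas phase.

With the conductor-like model, acetonitrile lowers the barrier by 7.2 kcal/mol; toluene lowers it by 3.8 kcal/mol.

With SMD, acetonitrile lowers the barrier by 8.0 kcal/mol; toluene lowers it by 3.7 kcal/mol.

Between the conductor-like model and SMD the barrier differs most for acetonitrile: by 0.8 kcal/mol, SMD's being the lower.

Charges are IAO charges.

The labelled atoms are C2, C4, C7 and C9, the carbons of the furan ring, and C5 and C8, the alkene carbons; at them C4-C8 and C7-C5 form, C2-C9 rises to a double bond, and C4-C2, C9-C7 and C8-C5 each drop to a single bond.

At the transition state the labelled atoms bear about as much charge, signs aside, as at the reactant end of the path.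

In every 100 steps computed alike whose labelled atoms bear about as much charge, signs aside, at the transition state, acetonitrile in the conductor-like model lowers the barrier in 54, raises it in 13 and leaves it about the same in 33: this step belongs to the 54 with the lower barrier; in SMD acetonitrile lowers this step's barrier.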